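`C[c:7]1[n:4][n:6][n:3](-c2ccccc2[N+](=O)[O-])[n:9]1>>C[C:7]#[N+:9][N-:3]c1ccccc1[N+](=O)[O-].[N:4]#[N:6]`

`COCc1ccccc1-[n:3]1[n:6][n:4][c:7](C)[n:9]1>>COCc1ccccc1[N-:3][N+:9]#[C:7]C.[N:6]#[N:4]`

Read from left to right, both reactions drawn here are of one class: each is a loss of dinitrogen from a 2-substituted tetrazole to a nitrile imine.

Same in both: a tetrazole, a five-membered ring of one carbon and four nitrogens, with a methyl group on the carbon and a benzene ring on one nitrogen. The labels run the same way in the two drawings. C7 carries the methyl group. Going round the ring from it: N4, N6, N3, N9, and back to C7. N3 carries the benzene ring. Two ring bonds break, C7-N4 and N3-N6, and no bond forms between atoms that were apart. N4 and N6 leave as dinitrogen, and N6-N4 ends as its triple bond. The rest of the ring opens into a chain, with C7-N9 drawn as a triple bond and N9 bonded to N3: methyl at one end, the benzene ring at the other. Formal charges in this nitrile imine: plus on N9, minus on N3.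

The difference is one group on the benzene ring. In the nitro member it is a nitro group, bonded through its nitrogen; in the methoxymethyl member it is a methoxymethyl group, bonded through its methylene carbon. Either way it sits ortho, on the ring carbon next to the one that carries N3. That places it further off: on no atom that gains or loses a bond, and on no direct neighbour of one. The group comes through unchanged and stays on the nitrile imine.

Either member's barrier starts from the reactant at its lowest located minimum; two barriers that lie 1.0 kcal/mol or less apart count as too close to call; electronic energy and the level B3LYP-D3(BJ)/def2-SVP apply to every barrier here; the energies in both media rest on the geometries optimised in the gas phase.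

In the gas phase one finds a barrier of 33.7 kcal/mol for the nitro member and of 37.1 kcal/mol for the methoxymethyl member: the nitro member has the lower barrier, by 3.4 kcal/mol.

In a conductor-like polarizable continuum model of acetonitrile, the nitro member has a barrier of 36.0 kcal/mol and the methoxymethyl member one of 38.5 kcal/mol: the two lie 2.5 kcal/mol apart, and the nitro member has the lower barrier.

Between the gas phase and the conductor-like model of acetonitrile the two barriers move by +2.3 kcal/mol (the nitro member) and +1.4 kcal/mol (the methoxymethyl member); taken as the methoxymethyl member's barrier less the nitro member's, the gap is +3.4 kcal/mol in the gas phase and +2.5 kcal/mol in the conductor-like model of acetonitrile, a move of 0.9 kcal/mol.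

Among 46 counted pairs that 46 reactions of the class form, a gap moves by 0.4 kcal/mol in the median where a barrier moves by 3.0 kcal/mol (sizes alone), and by 1.3 kcal/mol or less in eight pairs of ten; counted over the 30 pairs whose gap is called in the gas phase: the same order in the conductor-like model of acetonitrile in 24, the other order in none, too close to call in 6; this pair is among those counted.

If a further pair of this class is in question, the estimate of the gap in the conductor-like model of acetonitrile is the gap in the gas phase, to within 1.3 kcal/mol in eight cases of ten; the barriers themselves move at least twice as far: 3.0 kcal/mol in the median against 0.4 kcal/mol; what is counted is what the change of medium does to a pair's gap, not the error of the continuum model.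

Here the gap moves by 0.9 kcal/mol, which is within the allowance of 1.3 kcal/mol; the pair's order holds: the nitro member has the lower barrier in the gas phase and in the conductor-like model of acetonitrile.

How often such an estimate holds was counted on some computed cases of the class; for further cases it may hold less often.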